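Which bonds have to be made and broken between the labelled atoms in `N#Cc1cccc(-[c:7]2[n:2][n:8][cH:11][n:9][n:1]2)c1.C[C:3]#[CH:4]>>C[C:3]1=[CH:4][C@@:7]2(c3cccc(C#N)c3)[N:2]=[N:8][C@@H:11]1[N:9]=[N:1]2`, and what reaction energy belongs to that change?

As drawn, from left to right, this step is a Diels-Alder reaction of an azine with an alkyne.

Two bonds have to be made, C7-C4 and C11-C3, and no pair of atoms bonded on the left comes apart on the right. C4-C3 is a triple bond in the alkyne `[CH:4]#[C:3]C` and drops to a double bond in the product. The azine `N#Cc1cccc(-[c:7]2[n:2][n:8][cH:11][n:9][n:1]2)c1` is a six-membered ring of four nitrogen atoms and two carbon atoms. Within that ring, C7-N1, C7-N2, N9-C11 and N8-C11 each drop to a single bond, while N1-N9 and N2-N8 each rise to a double bond. C7 carries a cyanophenyl group, with the cyano group meta to the azine ring, and C11 carries a hydrogen atom. In the alkyne, C3 carries a methyl group and C4 carries a hydrogen atom. As drawn, the hydrogen-bearing C4 bonds to the aryl-bearing C7, and the methyl-bearing C3 bonds to the hydrogen-bearing C11. C7 and C11 each have three neighbours in the azine and four in the product, and C3 and C4 each have two neighbours in the alkyne and three in the product. The product `C[C:3]1=[CH:4][C@:7]2(c3cccc(C#N)c3)[N:1]=[N:9][C@H:11]1[N:8]=[N:2]2` is one bicyclic molecule with C7 and C11 as bridgeheads, joined by three bridges of two atoms each: C4-C3, N2-N8 and N1-N9. Both bridgeheads are stereocentres, and the product is drawn with one definite configuration.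

The class is one in which two molecules become one; the level is B3LYP-D3(BJ)/def2-SVP in the gas phase, for geometries and harmonic frequencies too; for both reaction energies the reactant side's energy is taken off the product side's: a difference between the separate, relaxed molecules of the two sides; free energies are for ideal gases at 298.15 K, each species at 1 atm; the entropy term of a correction is minus that temperature times the change of entropy, so a loss of entropy gives it a plus sign. In electronic energy the reaction energy is -35.4 kcal/mol, in free energy -20.2 kcal/mol: this step's correction comes to +15.2 kcal/mol. The entropy term, taken alone, is +13.3 kcal/mol: joining two molecules into one turns translation and rotation into vibration; zero-point energy and thermal enthalpy account for the other +1.9 kcal/mol of the correction. Whatever the class, over 30,148 computed steps in which two molecules become one, the largest with 28 non-hydrogen atoms, the correction has a median of +18.1 kcal/mol, and four in five lie between +16.0 kcal/mol and +19.8 kcal/mol; for a step whose class is not counted, that gives the rule by the count of molecules: electronic reaction energy plus 18.1 kcal/mol, margin 2.1 kcal/mol. That margin comes from the classes counted, most of them cycloadditions, and does not hold for every class: many steps that join two molecules add only about 15 kcal/mol. +17.7 kcal/mol is the median correction of 182 counted steps of this one class; four in five of them lie from +15.7 kcal/mol to +19.3 kcal/mol; the step told here stands under that range. To estimate the reaction energy in free energy of a further step of this class, add 17.7 kcal/mol to its electronic reaction energy and allow a margin of 2.0 kcal/mol (how far that range reaches from its median: at least four in five of the counted steps stay within that margin); it is the correction's spread that the margin measures: how accurate the reaction energy is at this level is another matter. This step by the count of molecules: -17.3 kcal/mol, against -20.2 kcal/mol from the calculation, a gap of 2.9 kcal/mol, outside the count's margin of 2.1 kcal/mol. Worked with the class's median, -35.4 kcal/mol plus 17.7 kcal/mol comes to -17.7 kcal/mol, which lies 2.5 kcal/mol from the computed -20.2 kcal/mol, outside the class's margin of 2.0 kcal/mol; of the two the class's rule lands nearer.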